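Bonds to track in `CC[O:7][C@:8]1(CC(=O)OC)[N:1]=[N:4]1>>CC[O:7][C:8]CC(=O)OC.[N:1]#[N:4]`: C8-N1 and C8-N4 both break, and no new bond forms. C8 is in a three-membered ring with N1 and N4. N1-N4 is drawn double in that ring and triple in `N#N`. C8 also carries O7 of the ethoxy group and a methylene carbon joined to the methyl ester group. Those two links are what C8 keeps in `CCO[C]CC(=O)OC`, so it goes from four bonds as drawn to two. The step drawn here, read from left to right, is a loss of dinitrogen from a diazirine to a carbene.

The saddle point and the minima on both sides were optimised at B3LYP-D3(BJ)/def2-SVP, and the other two levels are single points on those optimised structures. Open questions for these notes: how high is the barrier at the level that found the saddle point? What does each single-point level give for the barrier and for the reaction energy? Which way does each barrier shift against the geometry's own level, and by how much?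

Unless something else is named, barriers are counted from the reactant at its lowest located minimum and given in electronic energy, in the gas phase, at B3LYP-D3(BJ)/def2-SVP. Start with the geometry's own level, where this step has a barrier of 27.3 kcal/mol at B3LYP-D3(BJ)/def2-SVP in the gas phase, in electronic energy, above the reactant at its lowest located minimum. The two sides of the reaction are separated by a reaction energy of 4.5 kcal/mol at B3LYP-D3(BJ)/def2-SVP in the gas phase, in electronic energy, between the separate, relaxed molecules of the two sides.

Now the first single point, PBE0-D3(BJ)/def2-TZVP. For the saddle point of this step, the calculation has a barrier of 30.5 kcal/mol at PBE0-D3(BJ)/def2-TZVP//B3LYP-D3(BJ)/def2-SVP in the gas phase, in electronic energy, above the reactant at its lowest located minimum. In electronic energy in the gas phase, the change from B3LYP-D3(BJ)/def2-SVP to PBE0-D3(BJ)/def2-TZVP//B3LYP-D3(BJ)/def2-SVP raises the barrier, counted from the reactant at its lowest located minimum, by 3.2 kcal/mol. The two sides here come with a reaction energy of 7.0 kcal/mol at PBE0-D3(BJ)/def2-TZVP//B3LYP-D3(BJ)/def2-SVP in the gas phase, in electronic energy, between the separate, relaxed molecules of the two sides.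

Then the second single point, ωB97X-D/def2-TZVP. The saddle point now stands at a barrier of 31.3 kcal/mol at ωB97X-D/def2-TZVP//B3LYP-D3(BJ)/def2-SVP in the gas phase, in electronic energy, above the reactant at its lowest located minimum. In electronic energy in the gas phase, the change from B3LYP-D3(BJ)/def2-SVP to ωB97X-D/def2-TZVP//B3LYP-D3(BJ)/def2-SVP raises the barrier, counted from the reactant at its lowest located minimum, by 4.0 kcal/mol. For the two sides, the entry to write down is a reaction energy of 0.6 kcal/mol at ωB97X-D/def2-TZVP//B3LYP-D3(BJ)/def2-SVP in the gas phase, in electronic energy, between the separate, relaxed molecules of the two sides.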